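Let us start with what the forecaster could see: the structures, the bonds that change, the level and the medium. It could see no number of the calculation. We put the same drawing on the board: `O=[C:1]1[O:7][C@@H:9]2[CH:3]=[CH:5][C@@:4]1(Cl)[CH:11]=[C:10]2c1cccs1>>O=[C:1]=[O:7].Cl[c:4]1[cH:5][cH:3][cH:9][c:10](-c2cccs2)[cH:11]1`. The step drawn here, read from left to right, is a retro-Diels-Alder loss of carbon dioxide from the bicyclic adduct of a 2-pyrone and an alkyne.

Let us read the drawing atom by atom. C1 is the carbonyl carbon; it is joined to O7 and to C4, and C4 carries the chlorine. O7 is joined to C9, and C9 is joined to C10, which carries the thiophene ring. So C1 and O7 form a bridge of two atoms across the carbocycle, from C4 to C9. The carbocycle has two double bonds as drawn, C5-C3 and C11-C10. On the right of the arrow that carbocycle is a benzene ring with the chlorine and the thiophene ring on it, and C1 and O7 have left as carbon dioxide. Two bonds break, C4-C1 and C9-O7.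

What did the forecaster make of this? It expected a large driving force from turning the bicycle into a linear molecule and a benzene ring. The forecaster reasoned that such a release of energy would put the transition state early on the path. It expected both breaking bonds to be stretched beyond their normal length but not yet severed. To the forecaster the C9-O7 bond was the weaker of the two. It reasoned, mistakenly, that positive character on C9 would be spread through C10 into the thiophene ring; resonance shares such a charge with C5 and C11, not with C10 or the thiophene ring on it. The forecaster expected C9-O7 to be the more extended bond at the transition state, with C4-C1 somewhat shorter. It thought the chlorine on C4 would stabilise that end less well. The forecaster reasoned that the energy gained on reaching the benzene ring would offset the cost of breaking two bonds, and that the conjugating thiophene ring would lower the barrier further.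

We take the calculation one bond at a time, beginning at the chlorinated bridgehead. There the optimised structures have C4-C1 measuring 1.57 Å at the reactant end of the path and C4-C1 measuring 1.83 Å at the transition state. The forecast of 2.12 Å for C4-C1 is 0.29 Å longer than the calculated value.

We move across the board to the oxygen end of the bridge. Here the calculation has C9-O7 measuring 1.46 Å at the reactant end of the path and C9-O7 measuring 1.87 Å at the transition state. The forecast of 2.22 Å for C9-O7 is 0.35 Å longer than the calculated value.

Now the energies. Energies are given in electronic energy at ωB97M-V/def2-TZVP//B3LYP-D3(BJ)/def2-SVP in the gas phase, unless something else is named, and a barrier is counted from the reactant at its lowest located minimum. The whole step comes with a -46.9 kcal/mol reaction energy in electronic energy between the separate, relaxed molecules of the two sides at ωB97M-V/def2-TZVP//B3LYP-D3(BJ)/def2-SVP in the gas phase.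

What does a continuum around the molecule do to the climb? Going from the gas phase to the SMD (solvation model based on density) continuum model of acetonitrile at B3LYP-D3(BJ)/def2-SVP, in electronic energy, moves the barrier, counted from the reactant at its lowest located minimum, by 0.3 kcal/mol, which counts as about the same. Going from the gas phase to the SMD (solvation model based on density) continuum model of toluene at B3LYP-D3(BJ)/def2-SVP, in electronic energy, moves the barrier, counted from the reactant at its lowest located minimum, by 0.1 kcal/mol, which counts as about the same.

The height itself we follow across the functionals. The barrier in electronic energy above the reactant at its lowest located minimum in the gas phase, always with the saddle point and the minima on both sides as optimised at B3LYP-D3(BJ)/def2-SVP, comes to 15.3 kcal/mol at B3LYP-D3(BJ)/def2-SVP, 13.7 kcal/mol at B3LYP-D3(BJ)/def2-TZVP, 19.9 kcal/mol at M06-2X/6-311+G(d,p), 18.7 kcal/mol at ωB97X-D/6-311+G(d,p) and 19.9 kcal/mol at ωB97M-V/def2-TZVP. The blind forecast of 26.0 kcal/mol for the barrier in electronic energy above the reactant at its lowest located minimum at ωB97M-V/def2-TZVP//B3LYP-D3(BJ)/def2-SVP in the gas phase lies 6.1 kcal/mol over the calculated value.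

How far have the bonds come at the saddle point? The charges are IAO charges and the bond orders are of Wiberg's kind, in the IAO basis, at B3LYP-D3(BJ)/def2-SVP. The two breaking bonds appear there as C4-C1 with a bond order of 0.56 at the transition state and C9-O7 with a bond order of 0.48. The two double bonds of the carbocycle appear as C5-C3 with a bond order of 1.70 and C11-C10 with a bond order of 1.61. At the chlorinated bridgehead the ring has C4-C5 with a bond order of 1.10 and C4-C11 with a bond order of 1.11. At the other bridgehead it has C3-C9 with a bond order of 1.17 and C9-C10 with a bond order of 1.11. Inside the departing bridge the optimised structure has O7-C1 with a bond order of 1.40.

We can put these on a common scale. C4-C1 stands at 35% of its change in bond order, and C9-O7 stands at 46% of its change in bond order. On average the two breaking bonds stand at 41% of their change in bond order. Along the path the bonds change in one stage, with a synchronicity of 0.86 at the transition state.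

That leaves the place of the saddle point on the path. The blind forecast that the transition state would be early does not hold: this is a central transition state.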